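`Fc1cccc([N:9]=[N+:7]=[N-:8])c1.N#C[C:3](C#N)=[CH2:5]>>N#C[C:3]1(C#N)[N:9](c2cccc(F)c2)[N:7]=[N:8][CH2:5]1`

`CC[N:9]=[N+:7]=[N-:8].N#C[C:3](C#N)=[CH2:5]>>CC[N:9]1[N:7]=[N:8][CH2:5][C:3]1(C#N)C#N`

Read from left to right, both reactions drawn here are of one class: each is a 1,3-dipolar cycloaddition of an azide to an alkene.

The single change between the two structures is the group on N9: the 3-fluorophenyl member carries a benzene ring there, bonded through one ring carbon and bearing a fluorine atom meta to that carbon, and the ethyl member carries an ethyl group, bonded through its methylene carbon. Each member starts from an organic azide, a chain of three nitrogen atoms, N9, N7 and N8, in which N7 bears a formal positive charge and N8 a formal negative charge. The partner in both is the same alkene: C3 bears two cyano groups and is double-bonded to C5, a methylene end. In both reactions two bonds form: N9-C3 forms between the substituted nitrogen and the dicyano carbon, and N8-C5 forms between the terminal nitrogen and the methylene end. As drawn, no bond breaks: C3-C5 drops to a single bond, and N9-N7 drops to a single bond. N9 gains a new bond, and the varied group sits directly on it. Each product is a triazoline, a five-membered ring of N9, N7, N8, C5 and C3, with a double bond drawn between N7 and N8. C3 holds both cyano groups and is bonded to N9, which keeps its 3-fluorophenyl or ethyl group. C5 is a ring methylene bonded to N8. The drawn products carry no formal charges.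

A barrier means, for both members, the height above the separated molecules; the energies at both levels rest on the geometries optimised at B3LYP-D3(BJ)/def2-SVP; all barriers here are electronic energies in the gas phase; a gap is called only where it is larger than 1.0 kcal/mol.

At M06-2X/def2-TZVP one finds a barrier of 20.3 kcal/mol for the 3-fluorophenyl member and of 17.5 kcal/mol for the ethyl member; the ethyl member's is the lower by 2.8 kcal/mol.

At ωB97M-V/def2-TZVP the barrier is 18.3 kcal/mol for the 3-fluorophenyl member and 15.9 kcal/mol for the ethyl member; the ethyl member's is the lower by 2.4 kcal/mol.

Going from M06-2X/def2-TZVP to ωB97M-V/def2-TZVP, the barrier of the 3-fluorophenyl member moves by -2.0 kcal/mol, that of the ethyl member by -1.6 kcal/mol: the gap (the ethyl member's barrier less the 3-fluorophenyl member's) goes from -2.8 kcal/mol to -2.4 kcal/mol and so moves by 0.4 kcal/mol.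

Among 648 counted pairs that 640 reactions of the class form, a barrier's move has a median size of 2.3 kcal/mol, a gap's move one of 0.2 kcal/mol, and eight of ten gaps move by no more than 0.4 kcal/mol; where the gap is called at M06-2X/def2-TZVP, in 374 pairs, the order holds at ωB97M-V/def2-TZVP in 353, turns in none and is too close to call in 21; the count takes in this pair too.

Should a further pair of this class come up, the gap at M06-2X/def2-TZVP carries over to ωB97M-V/def2-TZVP as it is, within 0.4 kcal/mol in eight cases of ten; against a gap's 0.2 kcal/mol, a barrier's own median move is 2.3 kcal/mol: twice as much or more; the 0.4 kcal/mol comes from the spread of the gaps' moves and says nothing of the error of either level.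

For this pair the gap's move is 0.4 kcal/mol: within the 0.4 kcal/mol that covers eight cases of ten; the ethyl member has the lower barrier at M06-2X/def2-TZVP and at ωB97M-V/def2-TZVP alike: the order holds.

How often such an estimate holds was counted on some computed cases of the class; for further cases it may hold less often.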